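As drawn, the diene `[CH2:5]=[CH:7]/[CH:8]=[CH:6]/C` carries a methyl group on C6 and ends in an unsubstituted methylene at C5. Its partner `[CH2:9]=[C:4](C)[N+](=O)[O-]` bears both a methyl group and a nitro group on C4, while C9 is a plain methylene end. Two bonds form, C5-C9 and C6-C4, and the product `C[C@H:6]1[CH:8]=[CH:7][CH2:5][CH2:9][C@@:4]1(C)[N+](=O)[O-]` is a six-membered ring in which C4 has four carbon or nitrogen neighbours and sits next to the methyl-bearing C6. C7-C8 rises to a double bond, while C5-C7, C6-C8 and C4-C9 drop to single bonds. The reacting atoms form a ring of six atoms at the transition state, and the approach is endo.

From the structures alone, the forecaster reasoned that the nitro group would make the alkene a readier partner for the diene. It reasoned that the substituents meeting at C6 and C4 would cost energy at the saddle point, and that the two effects should roughly cancel. The barrier was therefore expected in the middle of the range for such cycloadditions. For the reaction energy, the forecaster argued that trading two pi bonds for two sigma bonds should release much energy. It thought that the substituted neighbouring carbons and the nitro group's lost conjugation would take some of this back.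

A convention comes before any number: the level is ωB97M-V/def2-TZVP//B3LYP-D3(BJ)/def2-SVP in the gas phase and the energies are given in electronic energy, unless something else is named; a barrier is counted from the separated molecules. For the saddle point the calculation finds a 15.8 kcal/mol barrier in electronic energy above the separated molecules at ωB97M-V/def2-TZVP//B3LYP-D3(BJ)/def2-SVP in the gas phase. The blind forecast of 21.0 kcal/mol for the barrier in electronic energy above the separated molecules at ωB97M-V/def2-TZVP//B3LYP-D3(BJ)/def2-SVP in the gas phase lies 5.2 kcal/mol over the calculated value. On the energy of the whole step, the blind forecast of -35.0 kcal/mol for the reaction energy in electronic energy between the separate, relaxed molecules of the two sides at ωB97M-V/def2-TZVP//B3LYP-D3(BJ)/def2-SVP in the gas phase lies 12.6 kcal/mol over the calculated value.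

The same saddle point can be quoted in other kinds of energy. As to vibrations at rest, going from electronic energy to electronic energy with zero-point energy at B3LYP-D3(BJ)/def2-SVP in the gas phase raises the barrier, counted from the separated molecules, by 1.9 kcal/mol. With that term included the result is a 17.8 kcal/mol barrier in electronic energy with zero-point energy above the separated molecules at ωB97M-V/def2-TZVP//B3LYP-D3(BJ)/def2-SVP in the gas phase. The thermal step beyond it leads to a 16.9 kcal/mol barrier in enthalpy above the separated molecules at ωB97M-V/def2-TZVP//B3LYP-D3(BJ)/def2-SVP in the gas phase. The next quantity is the free energy, for which the computed value is a 31.5 kcal/mol barrier in free energy (harmonic, 1 atm) above the separated molecules at ωB97M-V/def2-TZVP//B3LYP-D3(BJ)/def2-SVP in the gas phase; in terms of the correction, going from electronic energy to free energy (harmonic, 1 atm) at B3LYP-D3(BJ)/def2-SVP in the gas phase raises the barrier, counted from the separated molecules, by 15.7 kcal/mol.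

Soft vibrations can be handled differently. In the treatment after Grimme, the entropy of each vibration is placed between that of a harmonic oscillator and that of a free rotor, closer to the rotor the softer the vibration, while zero-point energy and enthalpy remain harmonic. Applied to this saddle point it yields a 31.6 kcal/mol barrier in free energy (low modes after Grimme, 1 atm) above the separated molecules at ωB97M-V/def2-TZVP//B3LYP-D3(BJ)/def2-SVP in the gas phase. What remains is the standard state. In the harmonic treatment the other standard state gives a 29.6 kcal/mol barrier in free energy (harmonic, 1 M) above the separated molecules at ωB97M-V/def2-TZVP//B3LYP-D3(BJ)/def2-SVP in the gas phase, and with both choices combined the step shows a 29.7 kcal/mol barrier in free energy (low modes after Grimme, 1 M) above the separated molecules at ωB97M-V/def2-TZVP//B3LYP-D3(BJ)/def2-SVP in the gas phase.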